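`O=c1o[cH:5][c:2](-c2ccccc2)[cH:1][cH:6]1.CO[C:4]#[CH:3]>>CO[C:4]1=[CH:3][C@H:5]2OC(=O)[C@@H:6]1[CH:1]=[C:2]2c1ccccc1`

`O=c1o[cH:5][c:2](C(F)(F)F)[cH:1][cH:6]1.CO[C:4]#[CH:3]>>CO[C:4]1=[CH:3][C@@H:5]2OC(=O)[C@H:6]1[CH:1]=[C:2]2C(F)(F)F`

As drawn, from left to right, either reaction is a Diels-Alder reaction of a 2-pyrone with an alkyne.

The single change between the two structures is the group on C2: a phenyl ring in the phenyl member, a trifluoromethyl group in the trifluoromethyl member. The alkyne partner is the same in both. It has two carbons: C4 carries a methoxy group and C3 carries a hydrogen.

The pyrone is a six-membered ring made of one oxygen, a carbonyl carbon and four further carbons, and these four are the diene. Along that diene, C5 is bonded to the ring oxygen, C2 carries the changed group, C1 carries a hydrogen, and C6 is bonded to the carbonyl carbon.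

Two bonds form in each reaction, C6-C4 and C5-C3, and no bond breaks. C1-C2 rises to a double bond, while C6-C1 and C2-C5 each drop to a single bond. C4-C3, the triple bond of the alkyne, drops to a double bond.

C2 takes on no new bond to the alkyne. It stands directly next to C5, one end of the diene, and C1 lies between it and C6, the other end.

Each product is a bridged bicycle with C5 and C6 as bridgeheads. Three bridges of two atoms join them: C3 and C4, with a double bond and the methoxy group on C4; C2 and C1, with a double bond and the changed group on C2; and the ring oxygen with the carbonyl carbon, which remain as a lactone.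

The energies at both levels rest on the geometries optimised at B3LYP-D3(BJ)/def2-SVP; a gap is called only where it is larger than 1.0 kcal/mol; the numbers compared are electronic energies in the gas phase; the two barriers have the same kind of zero: the separated molecules.

At B3LYP-D3(BJ)/def2-SVP the barrier is 16.8 kcal/mol for the phenyl member and 14.8 kcal/mol for the trifluoromethyl member; the trifluoromethyl member's is the lower by 2.0 kcal/mol.

At B3LYP-D3(BJ)/def2-TZVP, the phenyl member has a barrier of 19.6 kcal/mol and the trifluoromethyl member one of 18.7 kcal/mol; with 0.9 kcal/mol between the two, the barriers are too close to call.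

Going from B3LYP-D3(BJ)/def2-SVP to B3LYP-D3(BJ)/def2-TZVP, the barrier of the phenyl member moves by +2.8 kcal/mol, that of the trifluoromethyl member by +3.9 kcal/mol: the gap (the trifluoromethyl member's barrier less the phenyl member's) goes from -2.0 kcal/mol to -0.9 kcal/mol and so moves by 1.1 kcal/mol.

Across 550 counted pairs of 320 reactions in this class, the median size of a barrier's move is 3.7 kcal/mol, that of a gap's move 0.6 kcal/mol; 1.0 kcal/mol or less is the move of eight gaps in ten; 355 of the pairs have a gap that is called at B3LYP-D3(BJ)/def2-SVP: at B3LYP-D3(BJ)/def2-TZVP the order is kept in 307 of these, turned round in none and too close to call in 48; the class's count takes in this pair too.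

When a further pair of the class is taken up, the gap at B3LYP-D3(BJ)/def2-TZVP is estimated as the gap at B3LYP-D3(BJ)/def2-SVP, plus or minus 1.0 kcal/mol in eight cases of ten; against a gap's 0.6 kcal/mol, a barrier's own median move is 3.7 kcal/mol: twice as much or more; the 1.0 kcal/mol comes from the spread of the gaps' moves and says nothing of the error of either level.

Worked on this pair: a move of 1.1 kcal/mol, beyond the allowance of 1.0 kcal/mol; the trifluoromethyl member has the lower barrier at B3LYP-D3(BJ)/def2-SVP; at B3LYP-D3(BJ)/def2-TZVP the two are too close to call.

How often such an estimate holds was counted on some computed cases of the class; for further cases it may hold less often.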